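The question: for the step `[O:1]=[CH2:3].C[CH2:8][CH:5](CN)[OH:6]>>NC[CH:5]=[O:6].C[CH2:8][CH2:3][OH:1]`, how high is the barrier, how long are the changing bonds at the transition state, and where on the path does that transition state sit?

The forecaster pictured a concerted transfer through a ring of six atoms on seeing the structures. As drawn, C8-C5 breaks, C3-C8 forms, H6-O6 breaks and O1-H6 forms, while C5-O6 rises to a double bond and C3-O1 drops to a single bond. On the left, C5 carries the hydroxyl oxygen O6, an aminomethyl group and the ethyl group attached through C8, and C3 is the carbon of a carbon-oxygen double bond. On the right, C5 has become an aldehyde carbon, and C3 has become the end of a three-carbon chain that bears the hydroxyl oxygen O1.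

The forecaster reasoned that a carbon-carbon single bond would supply the migrating group here, in place of a carbon-hydrogen bond. It judged such a move to be costly because the ethyl carbon C8 would have no lone pair or pi system to support a partially bonded state. Both partial carbon bonds should be weak at the transition state, and the ring should need tight organisation. The forecaster thought that C3 and O1 would form a very good acceptor, and it reasoned that this would hold the cost in check. The forecaster assumed one carbonyl and one alcohol on each side, and it reasoned that no thermodynamic pull would help the step. From these costs and that missing pull the forecaster inferred a figure for the barrier. For the transition state it expected a long C3-C8 distance, the mark of a partly formed bond between two carbons. It reasoned that H6-O6 would be only moderately stretched, since the proton should move late relative to the heavy atoms. With bond making and breaking balanced and the reaction near thermoneutral, the forecaster concluded that the transition state would sit centrally along the path.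

Partner A is `C[CH2:8][CH:5]([OH:6])CN`, which bears H6, C5, O6 and C8, and partner B is `[CH2:3]=[O:1]`, which bears O1 and C3. Turning to the calculation, the level is ωB97M-V/def2-TZVP//B3LYP-D3(BJ)/def2-SVP in the gas phase and the energies are given in electronic energy, unless something else is named; a barrier is counted from the separated molecules. The step carries a barrier of 67.3 kcal/mol in electronic energy above the separated molecules at ωB97M-V/def2-TZVP//B3LYP-D3(BJ)/def2-SVP in the gas phase. The blind forecast of 44.0 kcal/mol for the barrier in electronic energy above the separated molecules at ωB97M-V/def2-TZVP//B3LYP-D3(BJ)/def2-SVP in the gas phase lies 23.3 kcal/mol under the calculated value. The balance between the two sides of the equation comes to a reaction energy in electronic energy between the separate, relaxed molecules of the two sides at ωB97M-V/def2-TZVP//B3LYP-D3(BJ)/def2-SVP in the gas phase that comes to -2.3 kcal/mol.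

The saddle point has a single imaginary frequency of 960i cm-1. For H6, of the stretching of the four forming and breaking bonds in the imaginary mode, O1-H6 makes up 54%, and of the stretching of the four forming and breaking bonds in the imaginary mode, H6-O6 makes up 37%. For the carbon framework, of the stretching of the four forming and breaking bonds in the imaginary mode, C3-C8 makes up 5%, and of the stretching of the four forming and breaking bonds in the imaginary mode, C8-C5 makes up 4%.

The geometry of the ring comes next, and the optimised structures show a C3-C8 distance of 1.53 Å at the product end of the path and a C3-C8 distance of 2.15 Å at the transition state. The forecast of 2.15 Å for C3-C8 is exactly the calculated value and counts as a hit. On the oxygen that starts with the hydrogen, the path has an H6-O6 distance of 0.97 Å at the reactant end of the path and an H6-O6 distance of 1.12 Å at the transition state. The forecast of 1.15 Å for H6-O6 is 0.03 Å longer than the calculated value and counts as a hit. The remaining carbon bond shows a C8-C5 distance of 1.53 Å at the reactant end of the path and a C8-C5 distance of 2.23 Å at the transition state. On the receiving oxygen, the calculation has an O1-H6 distance of 0.98 Å at the product end of the path and an O1-H6 distance of 1.27 Å at the transition state.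

For the electrons, by bond order is meant the Wiberg bond order in the IAO basis, by charge the IAO charge, at B3LYP-D3(BJ)/def2-SVP. As for the frontier orbitals, the gap from the HOMO of partner B to the LUMO of partner A at B3LYP-D3(BJ)/def2-SVP, 8.6 eV, is larger than the gap from the HOMO of partner A to the LUMO of partner B at B3LYP-D3(BJ)/def2-SVP, 5.2 eV. Charge crosses between the molecules in that sense: partner A has given up 0.19 e of charge at the transition state, and partner B has taken up 0.19 e of charge at the transition state. The oxygen that gives up H6 shows a charge of -0.56 e on O6 at the reactant end of the path and a charge of -0.43 e on O6 at the transition state. The oxygen that receives it shows a charge of -0.34 e on O1 at the reactant end of the path and a charge of -0.47 e on O1 at the transition state.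

The bond orders describe the saddle point directly: the bond order of C3-C8 at the transition state, 0.45, is larger than that of O1-H6, 0.35, and the bond order of C8-C5 at the transition state, 0.40, is smaller than that of H6-O6, 0.51. Measured against both ends of the path, C3-C8 has made 45% of its change in bond order at the transition state, and C8-C5 has made 59% of its change in bond order. For the two bonds to hydrogen, O1-H6 has made 40% of its change in bond order, and H6-O6 has made 42% of its change in bond order. On average the four forming and breaking bonds stand at 46% of their change in bond order. The blind forecast that the transition state would be central holds: the transition state is central.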